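Take the two structures on the board, `[CH2:3]=[CH:4][CH2:2][S:9][C:5](=[CH2:6])C` and `[CH2:3]=[CH:4][CH2:2][S:9][C:5](=[CH2:6])SC`. What can you read off them? In both, S9 links the allyl end C2 to C5, and C5 carries a methylene end, C6. C2 is bonded to C4, and C4 carries the terminal methylene C3 by a double bond. Where do the bonds change? C6-C3 forms and S9-C2 breaks. C5-S9 rises to a double bond and C6-C5 drops to a single bond. C2-C4 rises to a double bond and C4-C3 drops to a single bond. The reacting atoms form a ring of six atoms, and the calculation has it as a boat at the transition state in both members.

And what differs? One group, on C5: a methyl group in one member, a methylthio group in the other. That places the change directly on a reacting atom.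

What would you expect from the structures alone? The forecaster reasoned that positive character should build up at C5 in the transition state. It expected the lone pair of the methylthio sulfur to ease that transition state by donating into C5. A methyl group would offer only weak donation. The forecaster also expected the product of the methylthio member to be better stabilized by its adjacent sulfur than the thioketone by its methyl group. It expected the methylthio group to stabilize the reactant somewhat, which would offset part of the gain. The forecaster concluded that the methylthio member would have the lower barrier, and it guessed a size for the gap.

What follows is electronic energy at ωB97M-V/def2-TZVP on geometries from B3LYP-D3(BJ)/def2-SVP in the gas phase wherever nothing else is named, with each barrier counted from the reactant at its lowest located minimum. Taking the order of the two members, the blind forecast that the methylthio member would have the lower barrier holds: the barrier in electronic energy above the reactant at its lowest located minimum at ωB97M-V/def2-TZVP//B3LYP-D3(BJ)/def2-SVP in the gas phase for the methylthio member, 28.1 kcal/mol, is lower than that for the methyl member, 31.6 kcal/mol. Now the size of the gap: the blind forecast of 2.0 kcal/mol for the gap by which the methylthio member would lie below the other, both barriers taken in electronic energy above the reactant at its lowest located minimum at ωB97M-V/def2-TZVP//B3LYP-D3(BJ)/def2-SVP in the gas phase, came out 1.5 kcal/mol too small, which counts as a hit. Put as a plain difference, the barrier in electronic energy above the reactant at its lowest located minimum at ωB97M-V/def2-TZVP//B3LYP-D3(BJ)/def2-SVP in the gas phase of the methyl member lies 3.5 kcal/mol above that of the methylthio member.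

Now look at each transition state, starting from C5 and walking out to its two neighbours. Take C6, the methylene end, and with it the new bond. Here, C6-C3 at the transition state of the methylthio member, 2.30 Å, is longer than that bond at the transition state of the methyl member, 2.21 Å. Then cross to S9, the other neighbour of C5, and the bond that breaks. In the optimised structures, S9-C2 at the transition state of the methylthio member, 2.37 Å, is shorter than that bond at the transition state of the methyl member, 2.43 Å.

How do the reacting atoms carry charge? The charges are IAO charges and the bond orders are of Wiberg's kind, in the IAO basis, at B3LYP-D3(BJ)/def2-SVP, and the two members are about the same in the charge on C6, the charge on S9, the charge on C2 and the charge on C3, all at the transition state. Where along the path does the saddle point sit? The transition state is central in both members.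

And where does the step end? The products are `C=CCCC(C)=S` and `C=CCCC(=S)SC`. The reaction energy in electronic energy between the separate, relaxed molecules of the two sides at ωB97M-V/def2-TZVP//B3LYP-D3(BJ)/def2-SVP in the gas phase for the methylthio member, -12.3 kcal/mol, is lower than that for the methyl member, -4.0 kcal/mol.

Does the barrier go along with the S9-C2 distance at the transition state?

In this pair the lower barrier in electronic energy above the reactant at its lowest located minimum at ωB97M-V/def2-TZVP//B3LYP-D3(BJ)/def2-SVP in the gas phase goes with the shorter S9-C2 distance at the transition state.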